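Shown `C(CC[N:6](Cc1ccc(Cl)c(Cl)c1)[C@@H]1CC[C@@H]1CNc1nc2ccccc2c(O)c1)[CH2:7][Br:3]>>c1(cc(c(cc1)Cl)Cl)C[N+:6]1([CH2:7]CCC1)[C@H]1[C@H](CC1)CNc1cc(O)c2c(n1)cccc2.[Br-:3]`, the forecaster thought of the amine nitrogen swinging round to attack the carbon that carries bromine from the back. What happens here is a displacement of bromide by an amine of the same chain, which closes a ring. In the reactant N6 bears three groups: a four-membered carbon ring, the dichlorobenzyl group and the four-carbon chain that ends in C7 and bromine. A hydroxy-substituted quinoline hangs from the four-membered ring through a methylene group and a secondary amine. N6-C7 forms and C7-Br3 breaks. The reactant is neutral, while the products are a cation with a positive nitrogen and a bromide anion. The new ring of the cation holds five atoms: one nitrogen and four carbons.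

The forecaster reasoned that a neutral molecule splitting into a cation and an anion would have nothing around it to carry the charges. The forecaster judged this charge separation to be the main source of the barrier. It reasoned that the transition state would sit late for the same reason. The carbon-bromine bond should have to stretch strongly before the new bond repaid the charge separation. Several things should make the climb easier. The four-carbon tether would hold the nitrogen lone pair close to the carbon, and bromide should leave well. The forecaster thought the amine nitrogen fairly electron-rich. It argued, mistakenly, that the benzyl group and the fused ring system could help carry the growing positive charge, though saturated carbons cut their rings off from conjugation with N6. On the other side, the forecaster argued that a five-membered closure could not line up nitrogen, carbon and bromine straight, which would cost some overlap. The forecaster weighed these points to reach a figure for the barrier. This reasoning should give a strongly stretched carbon-bromine bond at the saddle point. The forming nitrogen-carbon bond should be fairly short there.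

Now for the numbers. A neural network potential named OrbMol v2 gave the energies and structures. Energies are gas-phase electronic energy, measured from the path's first minimum, except where stated. For this ring closure the reactant faces a 24.0 kcal/mol barrier. The blind guess of 22.0 kcal/mol for the barrier was 2.0 kcal/mol too low. The step as a whole carries a reaction energy of 2.2 kcal/mol, from the first minimum to the last, the products lying together as an ion pair. The barrier belongs to one initial conformer.

On to the two bonds. GFN2-xTB yielded the Wiberg bond orders. The computed structure has N6-C7 with a bond order of 0.30 in the transition structure and C7-Br3 with a bond order of 0.56. By these bond orders, the transition state sits earlier than the forecaster expected. For the leaving bromine, the reactant has C7-Br3 of length 1.96 Å at the path's reactant end. Next comes a C7-Br3 distance of 2.50 Å in the transition state. The guess of 2.55 Å for C7-Br3 lay 0.05 Å too long. For the closing bond, the product has N6-C7 at 1.53 Å at the product end. Set beside it stands an N6-C7 distance of 2.10 Å at the transition state. The guess of 2.05 Å for N6-C7 lay 0.05 Å too short. The potential approximates ωB97M-V in def2-TZVPD. The uphill reaction energy belongs to the gas phase. A polar solvent stabilises the ammonium and bromide ions, and there such a ring closure runs downhill.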